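Where between its two ends does the transition state of this step lie? The step as drawn is `CC(C)O[CH2:2][C:6][Cl:3]>>CC(C)O/[CH:2]=[CH:6]\[Cl:3]`. As drawn, from left to right, this step is a 1,2-shift of hydrogen in a singlet carbene. In the reactant, C6 is bonded to C2 and to Cl3 and carries no hydrogen, while C2 carries the isopropoxy group and two hydrogens, one of which is H2. Reading across the arrow, H2-C6 forms and H2-C2 breaks, and C2-C6 rises to a double bond. The questions that remain open concern the moving hydrogen: how long are its two bonds at the saddle point, how far has each come, and which of them has come further?

For scale, the calculation offers an H2-C2 distance of 1.12 Å at the reactant end of the path and an H2-C6 distance of 1.09 Å at the product end of the path. At the saddle point, the optimised structure has H2-C6 at 1.48 Å and H2-C2 at 1.24 Å at the transition state. Distances alone leave the progress of each bond open, and bond orders address it. By bond order is meant the Wiberg bond order in the IAO basis, by charge the IAO charge, at B3LYP-D3(BJ)/def2-SVP. The hydrogen's two bonds show an H2-C6 bond order of 0.31 at the transition state and an H2-C2 bond order of 0.58. H2-C6 stands at 30% of its change in bond order, and H2-C2 stands at 33% of its change in bond order. H2-C2 and H2-C6 are about equally far along at the transition state. The two other bonds at C6 appear with a C2-C6 bond order of 1.32 at the transition state and a C6-Cl3 bond order of 1.15.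

How is charge placed on the moving hydrogen and on the carbon that receives it? The calculation has H2 with a charge of 0.16 e at the reactant end of the path and H2 with a charge of 0.21 e at the transition state. The receiving carbon appears as C6 with a charge of -0.18 e at the reactant end of the path and C6 with a charge of -0.26 e at the transition state.

That leaves the position of the saddle point itself. The two forming and breaking bonds have made 32% of their change in bond order on average. The transition state is early. The path runs in one stage.

How high is the climb, and where does the step end? Energies are given in electronic energy at PBE0-D3(BJ)/def2-SVP//B3LYP-D3(BJ)/def2-SVP in the gas phase, unless something else is named, and a barrier is counted from the reactant at its lowest located minimum. The climb comes to a 2.6 kcal/mol barrier in electronic energy above the reactant at its lowest located minimum at PBE0-D3(BJ)/def2-SVP//B3LYP-D3(BJ)/def2-SVP in the gas phase. The step ends with a -64.7 kcal/mol reaction energy in electronic energy between the separate, relaxed molecules of the two sides at PBE0-D3(BJ)/def2-SVP//B3LYP-D3(BJ)/def2-SVP in the gas phase.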